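Step to work through, structures first: `C[C:9](=[CH2:4])[C:8](F)=[CH2:2].C/[N:5]=[CH:1]/c1ccncc1>>C[C:9]1=[C:8](F)[CH2:2][N:5](C)[C@@H:1](c2ccncc2)[CH2:4]1`. In the four-carbon chain, C9 carries a methyl group and C8 carries the fluorine, and these two inner carbons are joined to each other. Both outer ends are methylene groups: C4 on C9, C2 on C8. So the fluorine stands next to the methylene end C2, and the methyl group next to the methylene end C4. In the other molecule, N5 carries a methyl group. C1 carries one hydrogen and a pyridine ring, bound through the ring carbon opposite the ring nitrogen.

The step drawn here, read from left to right, is a hetero-Diels-Alder reaction of a diene with a heterodienophile.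

Reading the labels across the arrow: C4-C1 forms and C2-N5 forms, two new bonds, each joining a methylene end to an atom of the carbon-nitrogen double bond. C1-N5 drops to a single bond. C4-C9 drops to a single bond, C8-C2 drops to a single bond, and C9-C8 rises to a double bond. The product is a six-membered ring of C9, C8, C2, N5, C1 and C4, with the fluorine and the methyl group on the two carbons of the new double bond.

At the saddle point the reacting atoms form a ring of six atoms, and the shape is endo. That saddle point and the minima on both sides were optimised at B3LYP-D3(BJ)/def2-SVP in the gas phase. Every other level here is a single point on those geometries.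

What is open? How high is the barrier of this step, how far does its number differ from level to level, and what becomes of the reaction energy?

Convention for these notes: energies are given in electronic energy at B3LYP-D3(BJ)/def2-SVP in the gas phase and a barrier is counted from the separated molecules, unless something else is named.

Shifts come before values, and basis set swaps come at the start. In electronic energy in the gas phase, the change from B3LYP-D3(BJ)/def2-SVP to B3LYP-D3(BJ)/6-31G(d)//B3LYP-D3(BJ)/def2-SVP moves the barrier, counted from the separated molecules, by 0.1 kcal/mol: the two values count as about the same. The next swap is again one of basis set alone: in electronic energy in the gas phase, the change from B3LYP-D3(BJ)/def2-SVP to B3LYP-D3(BJ)/def2-TZVP//B3LYP-D3(BJ)/def2-SVP raises the barrier, counted from the separated molecules, by 4.7 kcal/mol. The last swap is the one where both parts of the level's name differ: in electronic energy in the gas phase, the change from B3LYP-D3(BJ)/def2-SVP to M06-2X/def2-TZVP//B3LYP-D3(BJ)/def2-SVP raises the barrier, counted from the separated molecules, by 6.3 kcal/mol.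

Now the barrier values themselves, in the same order of levels: with the saddle point and the minima on both sides kept as optimised at B3LYP-D3(BJ)/def2-SVP, the barrier in electronic energy above the separated molecules in the gas phase comes to 19.2 kcal/mol at B3LYP-D3(BJ)/def2-SVP, 19.3 kcal/mol at B3LYP-D3(BJ)/6-31G(d), 23.9 kcal/mol at B3LYP-D3(BJ)/def2-TZVP and 25.5 kcal/mol at M06-2X/def2-TZVP.

Now the reaction energy, for going from the two starting molecules to the ring. For the step as drawn, the calculation has a reaction energy of -31.5 kcal/mol at B3LYP-D3(BJ)/def2-SVP in the gas phase, in electronic energy, between the separate, relaxed molecules of the two sides. Next comes a reaction energy of -30.5 kcal/mol at B3LYP-D3(BJ)/6-31G(d)//B3LYP-D3(BJ)/def2-SVP in the gas phase, in electronic energy, between the separate, relaxed molecules of the two sides. After that stands a reaction energy of -24.2 kcal/mol at B3LYP-D3(BJ)/def2-TZVP//B3LYP-D3(BJ)/def2-SVP in the gas phase, in electronic energy, between the separate, relaxed molecules of the two sides. Closing the series is a reaction energy of -31.1 kcal/mol at M06-2X/def2-TZVP//B3LYP-D3(BJ)/def2-SVP in the gas phase, in electronic energy, between the separate, relaxed molecules of the two sides.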